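`C/[C:3]([N:7]=[N+:2]=[N-:6])=[N:1]\c1ccoc1`

One new bond has to be made, N1-N6, and the drawn structures call for no bond to be broken outright. The reaction as a whole is `C/[C:3]([N:7]=[N+:2]=[N-:6])=[N:1]\c1ccoc1>>C[c:3]1[n:7][n:2][n:6][n:1]1-c1ccoc1`. The reactant is `C/C(N=[N+]=[N-])=N\c1ccoc1`, labelled `C/[C:3]([N:7]=[N+:2]=[N-:6])=[N:1]\c1ccoc1`. Its central carbon, C3, carries a methyl group, the azide chain through N7, and a double bond to the imine nitrogen N1. N1 bears a furan ring. The azide chain runs N7, N2, N6: N7 is bonded to C3, N2 in the middle carries the formal positive charge, and N6 at the end carries the formal negative charge. The furan ring has five ring atoms, one oxygen and four carbons, and it is joined to the imine nitrogen through a ring carbon that has no bond to the ring oxygen. As the terminal azide nitrogen N6 closes onto the imine nitrogen N1, N1-N6 forms, and the azide chain and the imine unit become one ring. In the same step, C3-N7 gains double-bond character and N1-C3 drops to a single bond. The product is `Cc1nnnn1-c1ccoc1`, labelled `C[c:3]1[n:7][n:2][n:6][n:1]1-c1ccoc1`, a tetrazole: a five-membered ring of one carbon and four nitrogens. Going round it, the atoms stand in the order C3, N7, N2, N6, N1, and N1 is bonded back to C3. N2-N6, once the end of the azide chain, is now a link inside the ring. The methyl group stays on C3, the one carbon of the new ring, and the furan ring stays on N1, the one ring nitrogen that bears a substituent. N7, N2 and N6 carry no substituent in the product. Reactant and product contain the same atoms, so the ring closure is an isomerisation. A card of this reaction's class is counted over 31 reactions that we have computed ourselves, each with a path that joins its two ends; each is, as drawn, an azide-tetrazole ring closure; all of them start from an acetimidoyl azide. At ωB97M-V/def2-TZVP//B3LYP-D3(BJ)/def2-SVP in the gas phase, all energies are electronic; a barrier counts from the minimum at the reactant end of the path. Eight of ten barriers of the card lie between 13.7 kcal/mol and 15.7 kcal/mol; the median is 15.1 kcal/mol. The card's test on itself: each member is left out in turn and given the median of the others; the mean absolute error is 0.8 kcal/mol, and 97% of the estimates lie within two kcal/mol. Left out in its turn, this reaction is given 15.1 kcal/mol. The barrier from the calculation itself is 14.6 kcal/mol. That lies inside the span of the card's middle eight tenths. The estimate is 0.5 kcal/mol too high; this miss is about as large as the card's mean error, 0.8 kcal/mol. At the saddle point, N1-N6 measures 2.13 Å to 2.19 Å in eight of ten of the card's reactions, 2.16 Å by the card's estimate and 2.15 Å in the calculation. Judged by how far the bond changes have come, the transition state is early.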